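Study notes on this step: `c12[nH]c([S:1][CH2:4])nc1cc(C#Cc1ccccc1)c(c2)Cl.C(OC)([CH:2]=[CH2:7])=O>>COC(=O)[CH:2][CH2:7][CH2:4][S:1]c1nc2c(cc(Cl)c(C#Cc3ccccc3)c2)[nH]1`.

The forecaster thought of a carbon-centred radical at C4 going onto an electron-poor alkene. It reasoned that C4 would attack the unsubstituted terminal carbon C7 and leave a new radical at C2 stabilised by the ester group. The forecaster reasoned that the sulfur lone pair would delocalise into the half-filled orbital at C4 and make the radical moderately stabilised and nucleophilic. The forecaster argued that the polarity of such a radical would suit the acrylate and lower the barrier. The forecaster judged that the stabilisation lost at C4 would raise the barrier relative to a simple methyl radical. It reasoned that a sigma bond replacing a pi bond and a stabilised product radical would make the step clearly exothermic. The transition state should therefore be early, with a long forming bond.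

The forecaster pictured the acrylate lying against the flat benzimidazole and alkyne system and held there by dispersion and perhaps by contact with the ring hydrogen on nitrogen. It reasoned that some of this attraction would have to be given up at the transition state, which would add to the intrinsic electronic barrier. It also expected the entropy change to be slightly unfavourable.

Now the drawing itself. S1 joins C4 to the ring carbon between the two nitrogens. C7 is the terminal carbon of the acrylate and is bonded to C2, which carries the ester group. C4-C7 is the one bond that forms.

What happens here is an attack of a carbon radical on an alkene bearing an acceptor group. The source of both energies and geometries is OrbMol v2, which is a neural network potential. Counting starts at the two partners' complex, in gas-phase free energy (low modes treated after Grimme, 1 atm and 298 K).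

The height of the step comes up next. The calculation arrives at a barrier that comes to 8.7 kcal/mol. The blind forecast of 11.0 kcal/mol for the barrier lay 2.3 kcal/mol too high. The step as a whole carries a reaction energy of -19.0 kcal/mol from start to end of the path. Just one starting conformer and arrangement of the partners was followed.

On to the geometry. For the carbon-carbon double bond of the acrylate, the optimised structures have C7-C2 measuring 1.32 Å at the reactant end, C7-C2 measuring 1.35 Å in the transition structure and C7-C2 measuring 1.48 Å at the path's end. The bond between sulfur and its methylene carbon appears with S1-C4 at 1.70 Å at the reactant end of the path, S1-C4 measuring 1.72 Å in the transition state and S1-C4 measuring 1.82 Å at the product end.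

That leaves the new bond. The optimised product has C4-C7 at 1.54 Å at the path's end. The saddle point has C4-C7 measuring 2.27 Å at the transition state. The forecast of 2.30 Å for C4-C7 proved 0.03 Å too long. The potential approximates ωB97M-V in def2-TZVPD.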